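Notes to self: one azide, one alkyne, two ways round. Start with what is drawn. The azide `CC[N:2]=[N+:6]=[N-:3]` has its ethyl group on N2, with N6 in the middle and N3 bare at the end. The alkyne `COC(=O)CC[C:8]#[CH:5]` has a hydrogen on C5, while C8 carries the chain that runs through two methylene units to the methyl ester.

Two rings can come out of this pair, and the paths differ in which end of the azide meets which alkyne carbon. Path one, the substituted carbon at substituted nitrogen path, is `CC[N:2]=[N+:6]=[N-:3].COC(=O)CC[C:8]#[CH:5]>>CC[n:2]1[n:6][n:3][cH:5][c:8]1CCC(=O)OC`: N2-C8 forms and N3-C5 forms, giving `CCn1nncc1CCC(=O)OC`. Path two, the substituted carbon at terminal nitrogen path, is `CC[N:2]=[N+:6]=[N-:3].COC(=O)CC[C:8]#[CH:5]>>CC[n:2]1[n:6][n:3][c:8](CCC(=O)OC)[cH:5]1`: N2-C5 forms and N3-C8 forms, giving `CC[n:2]1[cH:5][c:8](CCC(=O)OC)[n:3][n:6]1`. Each product has a ring of five atoms: N2, N6, N3, C5 and C8. In the product of path one, the ethyl group on N2 and the chain on C8 sit on ring atoms that are bonded to each other. In the product of path two, C5 with its hydrogen stands between them.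

From these structures one would expect the electronic bias to be weak. The forecaster reasoned that the saturated chain would not conjugate with the triple bond. It mistook N3 for the nucleophilic end, which in an azide is the substituted nitrogen, N2, and so thought that pairing N3 with an electrophilic C5 would give path one the electronic edge. The forecaster expected that path one would also bring the ethyl group next to the chain, and that path two would avoid that contact. It reasoned that the forming bonds would be long at the transition state and that the contact would count for little. The forecaster judged that the two effects would nearly cancel and that the two barriers would come out close.

For the energies, note that unless something else is named, an energy here is an electronic energy at ωB97M-V/def2-TZVP on geometries from B3LYP-D3(BJ)/def2-SVP in the gas phase and a barrier is counted from the separated molecules. The blind forecast that the two barriers would come out about the same holds: the barrier in electronic energy above the separated molecules at ωB97M-V/def2-TZVP//B3LYP-D3(BJ)/def2-SVP in the gas phase on the substituted carbon at substituted nitrogen path, 19.2 kcal/mol, and that on the substituted carbon at terminal nitrogen path, 19.4 kcal/mol, are about the same.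

Now the geometry. At each transition state the reacting atoms form a ring of five atoms. Start with path one, where N2-C8 at the transition state of the substituted carbon at substituted nitrogen path, 2.22 Å, is longer than N3-C5, 2.13 Å. By bond order is meant the Wiberg bond order in the IAO basis, at B3LYP-D3(BJ)/def2-SVP. N2-C8 has made 21% of its change in bond order at the transition state of the substituted carbon at substituted nitrogen path, and N3-C5 has made 24% of its change in bond order. At the transition state of the substituted carbon at substituted nitrogen path, N3-C5 and N2-C8 are about equally far along.

Over to path two, where N3-C8 at the transition state of the substituted carbon at terminal nitrogen path, 2.24 Å, is longer than N2-C5, 2.14 Å. N2-C5 has made 24% of its change in bond order at the transition state of the substituted carbon at terminal nitrogen path, and N3-C8 has made 21% of its change in bond order. At the transition state of the substituted carbon at terminal nitrogen path, N2-C5 and N3-C8 are about equally far along. Both saddle points, then, on the one question of position: the transition state is early in both paths.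

Back to the energies and the gap between the paths: the barrier in electronic energy above the separated molecules at ωB97M-V/def2-TZVP//B3LYP-D3(BJ)/def2-SVP in the gas phase of the substituted carbon at terminal nitrogen path and that of the substituted carbon at substituted nitrogen path lie 0.2 kcal/mol apart, which counts as about the same. The substituted carbon at substituted nitrogen path and the substituted carbon at terminal nitrogen path lie too close to name a winner.

For the two triazoles themselves, the reaction energy in electronic energy between the separate, relaxed molecules of the two sides at ωB97M-V/def2-TZVP//B3LYP-D3(BJ)/def2-SVP in the gas phase on the substituted carbon at substituted nitrogen path, -76.5 kcal/mol, and that on the substituted carbon at terminal nitrogen path, -76.9 kcal/mol, are about the same. And for comparison, the barrier in electronic energy above the separated molecules at B3LYP-D3(BJ)/def2-SVP in the gas phase on the substituted carbon at substituted nitrogen path, 12.6 kcal/mol, and that on the substituted carbon at terminal nitrogen path, 12.8 kcal/mol, are about the same.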